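Which bonds have to be made and broken, by their atom labels, in `C[C:1](=[O:9])[N:7](C1OCCO1)[Si:5](C)(C)C>>C/[C:1]([O:9][Si:5](C)(C)C)=[N:7]\C1OCCO1`?

The step drawn here, read from left to right, is a 1,3-shift of a silyl group from nitrogen to oxygen.

The bond to be made is Si5-O9 and the bond to be broken is Si5-N7: one bond forms and one breaks, and both involve the same silicon atom. Two further bonds change their order. N7-C1 rises to a double bond, and C1-O9 drops to a single bond.

What does the reactant carry at these atoms? It is an amide. C1 bears a methyl group and a double bond to O9, and its third bond goes to N7. N7 has no hydrogen: it bears C1, Si5 and a carbon atom of a five-membered ring. Si5 bears three methyl groups besides N7. O9 is bonded to C1 alone. Neither structure of the step carries a formal charge.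

What is that ring? Its five atoms are the carbon attached to N7, two oxygen atoms bonded to that carbon, and two methylene carbons linking the oxygen atoms to each other. The carbon attached to N7 also bears one hydrogen. None of the ring's bonds is among those that change.

What is new in the product? O9 now bears C1 and the silyl group, and N7 bears only C1 and the ring carbon. C1 keeps its methyl group, and Si5 keeps its three. As drawn, the ring on N7 stands on the same side of the new double bond as the methyl group on C1, opposite O9.

Both barriers are electronic energies in the gas phase, counted from the reactant at its lowest located minimum, on geometries from B3LYP-D3(BJ)/def2-SVP.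

From B3LYP-D3(BJ)/def2-SVP to ωB97M-V/def2-TZVP this step's barrier goes from 18.9 kcal/mol to 17.0 kcal/mol: by -1.9 kcal/mol.

Over 92 steps of the class, computed alike, that change has a median of -2.1 kcal/mol; its middle eight tenths run from -3.6 kcal/mol to -1.5 kcal/mol: this step lies inside that span.

Add the class's median to a barrier at B3LYP-D3(BJ)/def2-SVP: in eight of ten or more of these steps the sum lay within 1.5 kcal/mol of the barrier at ωB97M-V/def2-TZVP; on a next step of the class allow for as much.

On this step itself 18.9 kcal/mol with the median added gives 16.8 kcal/mol, 0.2 kcal/mol from the 17.0 kcal/mol at ωB97M-V/def2-TZVP: within that allowance; taken as it is, the barrier at B3LYP-D3(BJ)/def2-SVP misses that at ωB97M-V/def2-TZVP by 1.9 kcal/mol; this step is one of the 92 steps counted.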